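Let us begin with what is drawn on the board: `[nH]1c(=O)n(cc(C)c1=O)[C@@H]1O[C@@](CO)([C:4]#[CH:7])CC1.c1([N:3]=[N+:2]=[N-:8])ccc(OC)cc1>>Cc1c(=O)[nH]c(=O)n([C@@H]2O[C@@](CO)([c:4]3[n:8][n:2][n:3](-c4ccc(OC)cc4)[cH:7]3)CC2)c1`. On the left stand the substrate and the anisyl azide. In the substrate, C4 and C7 are the two carbons of the alkyne. C7 carries the terminal hydrogen, and C4 is bonded to a ring carbon that also bears the hydroxymethyl group and the ring oxygen. In the anisyl azide, N3 is bonded to the aryl ring, and N2 and N8 stand beyond it in a row. On the right, the product carries a new five-membered ring. Two bonds form: C7-N3 and C4-N8.

This is a cycloaddition of an azide to a terminal alkyne that gives the 1,4-triazole.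

Before we write any number, let us go through a forecast made from this drawing. The forecaster saw the structures, the changing bonds, the method and what was asked, but no number. The forecaster judged the alkyne to be unactivated by conjugation. It expected only a mild inductive pull from the quaternary carbon beside the alkyne. The forecaster judged the methoxy group a minor influence on the azide. The forecaster reasoned that the barrier would mainly reflect the cost of bending both the azide and the alkyne. It concluded that the barrier would stay close to those of simple azide and alkyne pairs. The forecaster thought that a dispersion contact between the anisyl ring and the nucleoside might trim the electronic value. As for the two new bonds, the forecaster expected C7-N3 to be the shorter one, because N3 should carry a large coefficient in the relevant orbital. The forecaster argued that C4 should approach N8 more slowly beside its quaternary centre.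

Now we turn to the calculation. The origin of structures and energies is OrbMol v2, a neural network potential. The potential was built to copy ωB97M-V/def2-TZVPD. A small network taught on similar steps at the potential's target DFT level corrected geometries and energies alike. Values are gas-phase electronic energy, measured from the separate molecules.

How high does this step stand? The computation returns a 19.2 kcal/mol barrier, and the blind forecast of 19.0 kcal/mol for the barrier turned out 0.2 kcal/mol too low. Beside it on the board we write a reaction energy of -77.3 kcal/mol, between the isolated, relaxed molecules of the two sides. The new ring of the product has C7-N3 of length 1.35 Å at the path's end and C4-N8 measuring 1.36 Å in the path's last minimum. The barrier belongs to one initial conformer.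

Next we draw the saddle point itself. GFN2-xTB yielded the Wiberg bond orders and the charges. Between the reacting partners we read C7-N3 with a bond order of 0.23 in the transition structure and C4-N8 with a bond order of 0.24. Inside the alkyne we read C7-C4 with a bond order of 2.61, and inside the azide N3-N2 with a bond order of 1.47 and N2-N8 with a bond order of 2.07.

Now for the distances. The optimised structure shows C7-N3 of length 2.15 Å at the transition state, and the guess of 2.06 Å for C7-N3 proved 0.09 Å too short. At the internal alkyne carbon we find C4-N8 measuring 2.19 Å at the transition state, and the guess of 2.26 Å for C4-N8 ended up 0.07 Å too long. A hydrogen bond that is not drawn joins a hydroxyl hydrogen to N8 at all three points.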